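Notes on this step, structures as drawn: `C[C:2](=[O:1])[N-:5][N+:6]#[C:9]c1ccccn1>>C[c:2]1[o:1][c:9](-c2ccccn2)[n:6][n:5]1`. As drawn, from left to right, this step is a ring closure of an N-acyl nitrile imine to a 1,3,4-oxadiazole.

Start at the acyl end. C2 is a carbonyl carbon: a methyl group sits on it, O1 is double-bonded to it, and N5 is its third neighbour. N5 carries the formal negative charge and has two neighbours, C2 and N6. N6 carries the formal positive charge; it is linked to N5 on one side and to C9 on the other, the link to C9 being a triple bond. C9 also has two neighbours: N6 and a pyridine ring, attached through the ring carbon next to the pyridine nitrogen. So the open chain runs O1, C2, N5, N6, C9, five atoms in a row, and its two end atoms are the ones that have to meet.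

One bond forms in this step: C9-O1 is the new bond, and it joins those two chain ends. Three bonds change order. C2-O1 drops to a single bond. N5-C2 gains double-bond character. C9-N6 is triple in the reactant and double in the product. Nothing on the methyl group or inside the pyridine ring changes.

The product has a new five-membered ring made of O1, C2, N5, N6 and C9, with O1 between the two carbons. C2 now bears the methyl group as a ring substituent, C9 bears the pyridine ring, and the formal charges on N5 and N6 are gone.

Gas phase, electronic energies, barriers from the reactant at its lowest located minimum; the geometries come from B3LYP-D3(BJ)/def2-SVP. At B3LYP/def2-SVP this step's barrier is 7.5 kcal/mol, at B3LYP-D3(BJ)/def2-SVP 6.4 kcal/mol: a move by -1.1 kcal/mol. Of its class 49 steps are computed alike: for them that move has a median of -1.2 kcal/mol, and eight of ten lie between -1.3 kcal/mol and -0.9 kcal/mol: this step lies inside that span. Add the class's median to a barrier at B3LYP/def2-SVP: in eight of ten or more of these steps the sum lay within 0.3 kcal/mol of the barrier at B3LYP-D3(BJ)/def2-SVP; on a next step of the class allow for as much. On this step itself 7.5 kcal/mol with the median added gives 6.3 kcal/mol, 0.1 kcal/mol from the 6.4 kcal/mol at B3LYP-D3(BJ)/def2-SVP: within that allowance; taken as it is, the barrier at B3LYP/def2-SVP misses that at B3LYP-D3(BJ)/def2-SVP by 1.1 kcal/mol; this step is one of the 49 steps counted.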